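Let us begin at the reactant end of the path, with both molecules on the board and every bond as drawn. Here is the step in full, with its labels: `C[C:2]#[CH:7].Clc1ccccc1[S:3][OH:8]>>C[C:2](=[CH2:7])[S@:3](c1ccccc1Cl)=[O:8]`. On the left you have two partners. One is `[CH:7]#[C:2]C`, a three-carbon chain in which C2 and C7 share a triple bond; C2 carries the methyl group, and C7 carries one hydrogen. The other is `[OH:8][S:3]c1ccccc1Cl`, a benzene ring with a chlorine on one carbon and S3 on the neighbouring carbon. S3 is bonded to O8, and O8 is bonded to H8. Now look at the right side and compare, atom by atom. The former H8 is bonded to C7 there, which gives the new bond C7-H8, and O8-H8 is lost. S3 is bonded to C2 on that side, so C2-S3 is a new bond as well. S3 stays bonded to its ring carbon and is drawn with a double bond to O8. C2 and C7 are drawn with a double bond between them. That makes two bonds that form and one that breaks.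

As drawn, from left to right, this step is a syn addition of a sulfenic acid to an alkyne over five centres, giving the vinyl sulfoxide.

You need two conventions for the walk along the path. Keep in mind that unless something else is named, barriers are counted from the complex of the two partners and given in electronic energy, in the gas phase, at B3LYP-D3(BJ)/def2-SVP. Keep in mind too that bond orders are Wiberg bond orders in the IAO basis.

Keep your eye on H8 and on the atom pair C2 and S3: at 2% of the stretch of the path in which the bonds change, the electronic energy at B3LYP-D3(BJ)/def2-SVP in the gas phase is 6.6 kcal/mol above the complex of the two partners, with C7-H8 at 1.83 Å (bond order 0.08), C2-S3 at 2.79 Å (0.06), O8-H8 at 0.99 Å (0.77). H8 stays the atom to follow.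

Where does the transition state lie? The transition state lies at 44% of the stretch of the path in which the bonds change. Is that early or late? Early or late is judged here by the bond orders: on average the three forming and breaking bonds have come 42% of their way at the transition state (early under 40%, late over 60%), which makes it central; the place on the way, in per cent of the stretch, is a second measure. How high is the barrier there? The calculation finds a 17.4 kcal/mol barrier above the complex of the two partners, in electronic energy at B3LYP-D3(BJ)/def2-SVP in the gas phase. Beside it stands a 21.5 kcal/mol barrier above the complex of the two partners, in electronic energy at ωB97M-V/def2-TZVP//B3LYP-D3(BJ)/def2-SVP in the gas phase.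

Now the order of events. Do O8-H8 and C7-H8 change together, or one after the other? Along the path O8-H8 and C7-H8 change together. And at the transition state, which of those two has come further? At the transition state, O8-H8 and C7-H8 are about equally far along. Where along the stretch is each of them half changed? C7-H8 is half changed at 45% of the stretch of the path in which the bonds change, and O8-H8 is half changed at 45% of that stretch. And C2-S3, the other new bond? C2-S3 is half changed at 50% of that stretch.

Turn now to S3 and to H8 once more: at 73% of the stretch of the path in which the bonds change, the electronic energy at B3LYP-D3(BJ)/def2-SVP in the gas phase is 3.7 kcal/mol above the complex of the two partners, with C7-H8 at 1.12 Å (bond order 0.83), C2-S3 at 2.25 Å (0.61), O8-H8 at 1.75 Å (0.10).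

Mind you, the point at 73% of that stretch is not the path's end: its energy stands 16.7 kcal/mol above the minimum at the product end of the path. The step as a whole shows a reaction energy that comes to -13.0 kcal/mol between the minima at the two ends of the path, in electronic energy at B3LYP-D3(BJ)/def2-SVP in the gas phase.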